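What happens to the atoms in this step, and how far does its barrier shift between two kinds of calculation?

Let us begin with the groups around the reacting atoms in the reaction as drawn: `CCS[CH:10]=[CH2:9].FC(F)(F)[C:1](=[O:8])[O:2][OH:6]>>CCS[C@@H:10]1[CH2:9][O:6]1.FC(F)(F)[C:1]([OH:8])=[O:2]`. In ethyl vinyl sulfide, C10 carries one hydrogen and the sulfur, and the sulfur carries the ethyl group. Its double-bond partner C9 is a methylene end with two hydrogens. The sulfur is attached directly to C10 and C9 has none, so the two ends of the double bond differ as drawn. In the second molecule, trifluoroperacetic acid, C1 bears the trifluoromethyl group, a double bond to O8 and a single bond to O2. O2 is joined to O6, and O6 carries H6. As drawn, from left to right, this step is an epoxidation of an alkene by a peracid (the Prilezhaev reaction).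

Now take the changes one at a time, starting from O6, the oxygen at the end of the peroxide chain. C9-O6 forms and C10-O6 forms, and C9-C10 drops to a single bond. On the peracid side, O6-O2 breaks and O6-H6 breaks. H6-O8 forms. C1-O8 drops to a single bond, and O2-C1 rises to a double bond. The ethyl group and the trifluoromethyl group keep all their bonds. What is new on the alkene side is a three-membered ring of C9, C10 and O6, and C10 now bears the sulfur, one hydrogen and the ring oxygen. The other product is trifluoroacetic acid, with O8 as its hydroxyl oxygen and O2 as its carbonyl oxygen.

Counted from the separated molecules: electronic energies, gas phase, geometries from B3LYP-D3(BJ)/def2-SVP throughout. This step's barrier is 7.4 kcal/mol at B3LYP/def2-SVP and 2.3 kcal/mol at B3LYP-D3(BJ)/def2-SVP: it moves by -5.1 kcal/mol. Its class, 149 steps computed alike, has a median of -4.3 kcal/mol for that change, with eight of ten from -5.4 kcal/mol to -3.5 kcal/mol: this step lies inside that span. What to allow for on a next step of this class computed alike: 1.1 kcal/mol around the barrier at B3LYP/def2-SVP with the class's median added, as in eight of ten or more of these steps. For this step the sum is 3.1 kcal/mol and the barrier at B3LYP-D3(BJ)/def2-SVP 2.3 kcal/mol: 0.8 kcal/mol apart, within the allowance.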